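How far does the barrier of this step differ from one level of theory to another?

Start with the bonds that have to change in `C=[CH:7][C:1](=C)[C:9](N)(O)[NH2:5]>>C=[C:1]=[C:9](N)O.C=[CH:7][NH2:5]`: N5-C7 forms, C1-C7 breaks, C9-N5 breaks, and C9-C1 rises to a double bond.

Read the reactant from those labels. C9 carries a hydroxyl group, a second amino group and N5, and it is joined to C1. C1 carries a methylene end and is joined to C7, which bears a methylene end of its own. So the amino group on N5 leaves C9 and ends up on C7, while C7 parts from C1. One molecule becomes two: `C=[C:1]=[C:9](N)O`, where C1 and C9 are doubly bonded, and `C=CN`.

At the saddle point the reacting atoms, C1, C7, C9 and N5, form a ring of four atoms. That saddle point and the minima on both sides were optimised at B3LYP-D3(BJ)/def2-SVP, and each other level is a single point on those geometries.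

Your question therefore splits in two. What does going to B3LYP/def2-SVP do to the barrier? And what does going to M06-2X/def2-TZVP do to it?

One convention comes in here: unless something else is named, an energy here is an electronic energy at B3LYP-D3(BJ)/def2-SVP in the gas phase, and a barrier is counted from the minimum at the reactant end of the path.

The two shifts come one at a time. Set against B3LYP-D3(BJ)/def2-SVP, B3LYP/def2-SVP//B3LYP-D3(BJ)/def2-SVP moves the barrier, counted from the minimum at the reactant end of the path, by 0.2 kcal/mol, which counts as about the same, both in electronic energy in the gas phase. Turning to the other level, set against B3LYP-D3(BJ)/def2-SVP, M06-2X/def2-TZVP//B3LYP-D3(BJ)/def2-SVP raises the barrier, counted from the minimum at the reactant end of the path, by 6.6 kcal/mol, both in electronic energy in the gas phase.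

Now the heights themselves, starting from the level of the geometry. The barrier in electronic energy above the minimum at the reactant end of the path in the gas phase, always with the saddle point and the minima on both sides as optimised at B3LYP-D3(BJ)/def2-SVP, comes to 70.8 kcal/mol at B3LYP-D3(BJ)/def2-SVP, 71.0 kcal/mol at B3LYP/def2-SVP and 77.4 kcal/mol at M06-2X/def2-TZVP.

The remaining quantity is the energy of the whole step, taken in that same order of levels. The list opens with a reaction energy of 24.6 kcal/mol in electronic energy between the minima at the two ends of the path at B3LYP-D3(BJ)/def2-SVP in the gas phase. Next comes a reaction energy of 21.9 kcal/mol in electronic energy between the minima at the two ends of the path at B3LYP/def2-SVP//B3LYP-D3(BJ)/def2-SVP in the gas phase. It closes with a reaction energy of 28.0 kcal/mol in electronic energy between the minima at the two ends of the path at M06-2X/def2-TZVP//B3LYP-D3(BJ)/def2-SVP in the gas phase.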